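A student asks: what barrier does the step `Clc1ccccc1[N+:7]#[C-:11].CS[c:9]1[n:5][n:10][c:8](SC)[n:6][n:2]1>>CS[C@@:9]12[C:11](=[N:7]c3ccccc3Cl)[C@@:8](SC)([N:10]=[N:5]1)[N:6]=[N:2]2` have, and how much does that number depend on the level of theory?

Start with the bonds. Two bonds form, C11-C9 and C11-C8, and no bond is drawn as breaking. C11 is the terminal carbon of the isocyanide and N7 is its nitrogen, which carries the chlorophenyl ring. C9 and C8 are the two carbons of the tetrazine ring, and each of them bears a methylthio group. In the product, C11 bridges C9 and C8. Each of C9-N2, C9-N5, N6-C8 and C8-N10 drops to a single bond. Each of N2-N6 and N10-N5 rises to a double bond. C11-N7, drawn triple in the isocyanide, is drawn double in the product.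

As drawn, from left to right, this step is a [4+1] cycloaddition of an isocyanide to a 1,2,4,5-tetrazine.

The saddle point and the minima on both sides were optimised at B3LYP-D3(BJ)/def2-SVP, and every other level here is a single point on those structures. Two questions are open. How high does the saddle point stand above the separated molecules at each level, and what reaction energy goes with it? How far does each single point shift the barrier from the value at the level of the geometry?

Now for the energies: what follows is electronic energy at B3LYP-D3(BJ)/def2-SVP in the gas phase, with each barrier counted from the separated molecules, wherever nothing else is named. For this step the calculation finds a 14.1 kcal/mol barrier above the separated molecules, in electronic energy at B3LYP-D3(BJ)/def2-SVP in the gas phase. The reaction as a whole comes out with a -0.8 kcal/mol reaction energy between the separate, relaxed molecules of the two sides, in electronic energy at B3LYP-D3(BJ)/def2-SVP in the gas phase.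

The next level changes the basis set alone. The saddle point now stands at a 13.4 kcal/mol barrier above the separated molecules, in electronic energy at B3LYP-D3(BJ)/6-31G(d)//B3LYP-D3(BJ)/def2-SVP in the gas phase. For the two sides, the computed value is a -3.7 kcal/mol reaction energy between the separate, relaxed molecules of the two sides, in electronic energy at B3LYP-D3(BJ)/6-31G(d)//B3LYP-D3(BJ)/def2-SVP in the gas phase. Set against B3LYP-D3(BJ)/def2-SVP, B3LYP-D3(BJ)/6-31G(d)//B3LYP-D3(BJ)/def2-SVP moves the barrier, counted from the separated molecules, by 0.7 kcal/mol: the two values count as about the same; both barriers are in electronic energy in the gas phase.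

The level after that keeps this basis set and leaves out the dispersion correction. Its single point yields a 22.0 kcal/mol barrier above the separated molecules, in electronic energy at B3LYP/6-31G(d)//B3LYP-D3(BJ)/def2-SVP in the gas phase. The two sides come out with an 8.2 kcal/mol reaction energy between the separate, relaxed molecules of the two sides, in electronic energy at B3LYP/6-31G(d)//B3LYP-D3(BJ)/def2-SVP in the gas phase. Set against B3LYP-D3(BJ)/def2-SVP, B3LYP/6-31G(d)//B3LYP-D3(BJ)/def2-SVP raises the barrier, counted from the separated molecules, by 7.9 kcal/mol; both barriers are in electronic energy in the gas phase.

The remaining level differs from that of the geometry in both functional and basis set. On the same structures, the step has a 20.6 kcal/mol barrier above the separated molecules, in electronic energy at ωB97X-D/def2-TZVP//B3LYP-D3(BJ)/def2-SVP in the gas phase. Its two sides are separated by a -0.6 kcal/mol reaction energy between the separate, relaxed molecules of the two sides, in electronic energy at ωB97X-D/def2-TZVP//B3LYP-D3(BJ)/def2-SVP in the gas phase. Set against B3LYP-D3(BJ)/def2-SVP, ωB97X-D/def2-TZVP//B3LYP-D3(BJ)/def2-SVP raises the barrier, counted from the separated molecules, by 6.5 kcal/mol; both barriers are in electronic energy in the gas phase.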